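`c1ccc([C@@H:1]([CH:5]=[CH2:7])[O:4][C:8]#[N:2])nc1>>c1ccc(/[CH:1]=[CH:5]\[CH2:7][N:2]=[C:8]=[O:4])nc1`

As drawn, the reactant is a secondary carbon that carries a pyridyl ring, a vinyl group and a cyanate group bound through oxygen. The product is an allyl isocyanate whose alkene is joined to the pyridyl ring. N2-C7 forms and O4-C1 breaks, and the reacting atoms make a ring of six atoms at the transition state.

Atom by atom, the IAO charge, at B3LYP-D3(BJ)/def2-SVP, in e at the reactant end of the path, then at the transition state, then at the product end: N2 -0.32, -0.39, -0.32; C8 0.30, 0.34, 0.51; O4 -0.29, -0.39, -0.37; C1 0.09, 0.03, -0.15; C5 -0.15, -0.17, -0.11; C7 -0.25, -0.16, -0.13.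

O4 is the oxygen of the cyanate group, placed between the cyano carbon C8 and the carbon C1 that bears the pyridyl ring. The computed charges show that the largest shift toward negative charge among the labelled atoms on the way to the transition state is O4's: 0.10 e.

Bond by bond, the Wiberg order (IAO basis, at B3LYP-D3(BJ)/def2-SVP) at the reactant end of the path, the transition state, the product end: N2-C7 0.00, 0.12, 0.97; O4-C1 0.85, 0.35, 0.00; C8-O4 1.17, 1.46, 1.87; C1-C5 1.01, 1.29, 1.85; N2-C8 2.75, 2.45, 1.97; C5-C7 1.96, 1.67, 1.01.

O4-C1 ties the cyanate oxygen to the carbon next to the pyridyl ring, and N2-C7 joins the cyanate nitrogen to the methylene end of the vinyl group. In the calculation, among the bonds that form or break the one furthest along at the transition state is O4-C1, which breaks, at 59% of its change in bond order; the one least far along is N2-C7, which forms, at 12%.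

Over the bonds that form or break (N2-C7 and O4-C1), and not over those that only change their order, the synchronicity at the transition state comes to 0.35; at 1 all of them would have gone through the same share of their change in bond order.

In the mode that belongs to the single imaginary frequency of 228i cm-1 at the transition state, O4-C1 has the largest share of the stretching of the two forming and breaking bonds: 54%.

O4 stays bound to C8 on both sides of the drawing, as cyanate oxygen in the reactant and as isocyanate oxygen in the product.

Added up over the changing bonds that end at one atom, the Wiberg orders at the reactant end of the path, at the transition state and at the product end come to: O4 (O4-C1 and C8-O4): 2.02, 1.81, 1.87, at the transition state neither lowest nor highest by as much as 0.10.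

For the passage of the cyanate group from C1 to C7 the calculation gives a barrier of 18.6 kcal/mol in electronic energy above the reactant at its lowest located minimum at ωB97M-V/def2-TZVP//B3LYP-D3(BJ)/def2-SVP in the gas phase.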